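As drawn, `O[C:6](=[O:3])/[CH:7]=[CH:2]/O` is an open chain. C6 carries a hydroxyl group and the carbonyl oxygen O3, and it is bonded to C7. C7 is joined by a double bond to C2, which bears a second hydroxyl group. In the product `O[C:6]1=[CH:7][CH:2](O)[O:3]1` the oxygen O3 is bonded to C2, so a ring has closed, made of C6, C7, C2 and O3. Reading the two drawings side by side, C2-O3 forms, C2-C7 drops to a single bond, C6-C7 rises to a double bond, and C6-O3 drops to a single bond. Both hydroxyl groups stay where they were, one on C6 and one on C2. At the saddle point the reacting atoms form a ring of four atoms.

The saddle point and the minima on both sides of it were optimised at B3LYP-D3(BJ)/def2-SVP in the gas phase; each of the other levels enters as a single point on those geometries. Two questions are then open. How high is the barrier of this ring closure? And by how much does the number differ when another level is applied to the same structures? A convention is needed at this point: unless something else is named, an energy here is an electronic energy at B3LYP-D3(BJ)/def2-SVP in the gas phase, and a barrier is counted from the minimum at the reactant end of the path.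

The shifts are taken up ahead of the barriers. On the dispersion term, at B3LYP-D3(BJ)/def2-SVP, in electronic energy, the D3(BJ) dispersion term moves the barrier, counted from the minimum at the reactant end of the path, by 0.0 kcal/mol, which counts as about the same. For the next level in the series, the calculation finds that going from B3LYP-D3(BJ)/def2-SVP to M06-2X/def2-TZVP//B3LYP-D3(BJ)/def2-SVP, in electronic energy in the gas phase, moves the barrier, counted from the minimum at the reactant end of the path, by 0.0 kcal/mol, which counts as about the same. For the remaining level, going from B3LYP-D3(BJ)/def2-SVP to ωB97M-V/def2-TZVP//B3LYP-D3(BJ)/def2-SVP, in electronic energy in the gas phase, lowers the barrier, counted from the minimum at the reactant end of the path, by 2.1 kcal/mol.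

The barriers themselves come in the same order of levels: on the geometries optimised at B3LYP-D3(BJ)/def2-SVP, the saddle point's and those of the minima on both sides, the barrier in electronic energy above the minimum at the reactant end of the path in the gas phase comes to 48.0 kcal/mol at B3LYP-D3(BJ)/def2-SVP, 47.9 kcal/mol at B3LYP/def2-SVP, 48.0 kcal/mol at M06-2X/def2-TZVP and 45.9 kcal/mol at ωB97M-V/def2-TZVP.

What remains is the energy of the closed ring relative to the open chain. At the level of the geometries the computation returns a reaction energy in electronic energy between the minima at the two ends of the path at B3LYP-D3(BJ)/def2-SVP in the gas phase that comes to 42.8 kcal/mol. With the dispersion term left out it yields a reaction energy in electronic energy between the minima at the two ends of the path at B3LYP/def2-SVP//B3LYP-D3(BJ)/def2-SVP in the gas phase that comes to 42.6 kcal/mol. The third level has a reaction energy in electronic energy between the minima at the two ends of the path at M06-2X/def2-TZVP//B3LYP-D3(BJ)/def2-SVP in the gas phase that comes to 38.1 kcal/mol. The fourth level closes the series with a reaction energy in electronic energy between the minima at the two ends of the path at ωB97M-V/def2-TZVP//B3LYP-D3(BJ)/def2-SVP in the gas phase that comes to 38.2 kcal/mol.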